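Student: When people quote "the barrier" of a step like this one, which number do they actually mean?

Tutor: Start with the drawing: `COC(=O)[N:4]=[N+:8]=[N-:1].CC(C)N1C(=O)[CH:3]=[CH:5]C1=O>>COC(=O)[N:4]1[N:8]=[N:1][C@@H:5]2C(=O)N(C(C)C)C(=O)[C@H:3]12`. On the left, N4 carries a methoxycarbonyl group and is bonded to N8, which is bonded to the terminal N1. In the other reactant, C3 and C5 are joined by a double bond, and each of them is bonded to a carbonyl carbon. Those two carbonyl carbons belong to a five-membered ring whose nitrogen bears an isopropyl group. Two bonds form, N4-C3 and N1-C5, and the new ring holds N4, N8, N1, C5 and C3. C3-C5 drops to a single bond, and N4-N8 drops to a single bond. The step drawn here, read from left to right, is a 1,3-dipolar cycloaddition of an azide to an alkene.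

Your question now has a definite shape. How high is the saddle point of this step, and how many heights can honestly be quoted for that one structure? To start, unless the sentence names something else, read every energy as electronic energy at ωB97M-V/def2-TZVP on geometries from B3LYP-D3(BJ)/def2-SVP in the gas phase and every barrier as measured from the separated molecules. The bare electronic energy of the saddle point gives a barrier of 18.1 kcal/mol above the separated molecules, in electronic energy at ωB97M-V/def2-TZVP//B3LYP-D3(BJ)/def2-SVP in the gas phase. With zero-point energy included, the step shows a barrier of 18.9 kcal/mol above the separated molecules, in electronic energy with zero-point energy at ωB97M-V/def2-TZVP//B3LYP-D3(BJ)/def2-SVP in the gas phase.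

The enthalpy of activation is the heat content of the transition state minus that of the separated reactants, which takes in zero-point energy, thermal energy and the pressure-volume term. The next kind of energy brings a barrier of 18.5 kcal/mol above the separated molecules, in enthalpy at ωB97M-V/def2-TZVP//B3LYP-D3(BJ)/def2-SVP in the gas phase. Free energy comes after that, and here the step has a barrier of 31.7 kcal/mol above the separated molecules, in free energy (harmonic, 1 atm) at ωB97M-V/def2-TZVP//B3LYP-D3(BJ)/def2-SVP in the gas phase. Treat the low modes after Grimme, and the step has a barrier of 33.0 kcal/mol above the separated molecules, in free energy (low modes after Grimme, 1 atm) at ωB97M-V/def2-TZVP//B3LYP-D3(BJ)/def2-SVP in the gas phase. A change of standard state, with harmonic low modes again, gives a barrier of 29.8 kcal/mol above the separated molecules, in free energy (harmonic, 1 M) at ωB97M-V/def2-TZVP//B3LYP-D3(BJ)/def2-SVP in the gas phase. The low modes after Grimme at that standard state give a barrier of 31.1 kcal/mol above the separated molecules, in free energy (low modes after Grimme, 1 M) at ωB97M-V/def2-TZVP//B3LYP-D3(BJ)/def2-SVP in the gas phase.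

Now to where the step leads. The step ends with a reaction energy of -16.0 kcal/mol between the minima at the two ends of the path, in electronic energy at B3LYP-D3(BJ)/def2-SVP in the gas phase. The same step has a reaction energy of -20.2 kcal/mol between the minima at the two ends of the path, in electronic energy at ωB97M-V/def2-TZVP//B3LYP-D3(BJ)/def2-SVP in the gas phase.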